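The ring of `C[C:10]1=[CH:7][CH:6]=[C:4]([N+](=O)[O-])[CH2:5][CH2:12]1` carries a nitro group on C4 and a methyl group on C10. Next to C4 sits C5, next to C10 sits C12, and C5 and C12 are joined to each other. These two are the ring's methylene carbons, and they hold the named hydrogens, H5 on C5 and H12 on C12. C4 has a double bond to C6, C10 has one to C7, and a single bond joins C6 and C7. In `N#C/[CH:2]=[CH:11]/C#N`, C2 and C11 share a double bond, and each of them carries one cyano group.

Drawn in full, the step is `C[C:10]1=[CH:7][CH:6]=[C:4]([N+](=O)[O-])[CH2:5][CH2:12]1.N#C/[CH:2]=[CH:11]/C#N>>C[c:10]1[cH:7][cH:6][c:4]([N+](=O)[O-])[cH:5][cH:12]1.N#C[CH2:2][CH2:11]C#N`. As drawn, from left to right, this step is a transfer of two hydrogens from a dihydroarene to an alkene, drawn as one step. Reading the two sides, H5 moves from C5 to C2 and H12 moves from C12 to C11. H5-C5 and C12-H12 break; H5-C2 and H12-C11 form. C2-C11 drops to a single bond. On the right, the ring is drawn as a benzene ring with the same nitro and methyl groups. The drawing leaves open the height of the path, the place of the transition state and the order in which the bonds change.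

The bond orders are of Wiberg's kind, in the IAO basis. Unless something else is named, an energy here is an electronic energy at B3LYP-D3(BJ)/def2-SVP in the gas phase and a barrier is counted from the complex of the two partners. At a point on the climb, what lengths and bond orders do the bonds to H5 and H12 have? 25% into the stretch of the path in which the bonds change, the electronic energy at B3LYP-D3(BJ)/def2-SVP in the gas phase stands at 19.3 kcal/mol above the complex of the two partners; H5-C2 is 1.79 Å long (bond order 0.09), H12-C11 is 1.78 Å long (0.10), H5-C5 is 1.11 Å long (0.83), C12-H12 is 1.12 Å long (0.82).

Where on the path does the transition state lie? The transition state comes at 51% of the stretch of the path in which the bonds change.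

How far have the bonds to H5 and H12 changed there? The four forming and breaking bonds have made 42% of their change in bond order at the transition state, on average: by that measure (under 40% early, over 60% late) it is central; where it lies on the way, in per cent of the stretch, is another measure.

How high is the transition state? The climb comes out as a barrier of 29.1 kcal/mol in electronic energy above the complex of the two partners at B3LYP-D3(BJ)/def2-SVP in the gas phase. Beside it stands a barrier of 36.7 kcal/mol in electronic energy above the complex of the two partners at ωB97M-V/def2-TZVP//B3LYP-D3(BJ)/def2-SVP in the gas phase.

Do the two hydrogens cross one after the other? Along the path H12-C11 and H5-C2 change together, and along the path C12-H12 and H5-C5 change together. Along the path the bonds change in one stage.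

The last place to look is at the former H5 on C2 and the former H12 on C11, with C5 and C12 across from them. 100% into the stretch of the path in which the bonds change, the electronic energy at B3LYP-D3(BJ)/def2-SVP in the gas phase stands at 14.8 kcal/mol below the complex of the two partners; H5-C2 is 1.09 Å long (bond order 0.87), H12-C11 is 1.09 Å long (0.86), H5-C5 is 1.89 Å long (0.04), C12-H12 is 1.87 Å long (0.05). From the point at 100% of that stretch the energy has 19.3 kcal/mol yet to fall to the minimum at the product end of the path. The calculation gives a -34.1 kcal/mol reaction energy in electronic energy between the minima at the two ends of the path at B3LYP-D3(BJ)/def2-SVP in the gas phase.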